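Let us put the step on the board: `C[C@@H:2]1[C:4](=O)[O:6][CH2:3][CH:1]=[C:7]1c1ccccc1>>C/[CH:2]=[C:7](/c1ccccc1)[CH:1]=[CH2:3].O=[C:4]=[O:6]`. Two bonds have to break, C2-C4 and C3-O6. C2-C7 rises to a double bond, C1-C3 rises to a double bond and O6-C4 rises to a double bond, while C7-C1 drops to a single bond. The reactant is a six-membered ring with a methyl group on C2 and a phenyl group on C7. C4 and O6 leave with the carbonyl oxygen as carbon dioxide, and the four carbons C2, C7, C1 and C3 make up the diene.

As drawn, from left to right, this step is a retro-hetero-Diels-Alder loss of carbon dioxide from a 3,6-dihydro-2-pyranone to a diene.

We locate the saddle point and the minima on both sides at B3LYP-D3(BJ)/def2-SVP in the gas phase. Every other level on our board is a single point on those geometries. How high is the barrier at each level? What is the reaction energy at each? And how far does each barrier stand from the one at the geometry's own level?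

Barriers are counted from the reactant at its lowest located minimum; unless something else is named they are given in electronic energy, in the gas phase, at B3LYP-D3(BJ)/def2-SVP. For the geometry's own level, the calculation gives a barrier of 42.0 kcal/mol in electronic energy above the reactant at its lowest located minimum at B3LYP-D3(BJ)/def2-SVP in the gas phase. Now come the single points on those same structures, and we begin with a barrier of 50.2 kcal/mol in electronic energy above the reactant at its lowest located minimum at M06-2X/6-31G(d)//B3LYP-D3(BJ)/def2-SVP in the gas phase. Beside it on the board we write a barrier of 47.7 kcal/mol in electronic energy above the reactant at its lowest located minimum at M06-2X/6-311+G(d,p)//B3LYP-D3(BJ)/def2-SVP in the gas phase. The next pair of levels opens with a barrier of 45.3 kcal/mol in electronic energy above the reactant at its lowest located minimum at ωB97X-D/6-311+G(d,p)//B3LYP-D3(BJ)/def2-SVP in the gas phase. That pair closes with a barrier of 46.7 kcal/mol in electronic energy above the reactant at its lowest located minimum at ωB97X-D/def2-TZVP//B3LYP-D3(BJ)/def2-SVP in the gas phase.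

What about the two sides themselves, the reactant on one and the diene with carbon dioxide on the other? For the geometry's own level, the computed value is a reaction energy in electronic energy between the separate, relaxed molecules of the two sides at B3LYP-D3(BJ)/def2-SVP in the gas phase that comes to 3.2 kcal/mol. The first single point has a reaction energy in electronic energy between the separate, relaxed molecules of the two sides at M06-2X/6-31G(d)//B3LYP-D3(BJ)/def2-SVP in the gas phase that comes to 8.2 kcal/mol. Next on the board stands a reaction energy in electronic energy between the separate, relaxed molecules of the two sides at M06-2X/6-311+G(d,p)//B3LYP-D3(BJ)/def2-SVP in the gas phase that comes to 2.6 kcal/mol. The third single point has a reaction energy in electronic energy between the separate, relaxed molecules of the two sides at ωB97X-D/6-311+G(d,p)//B3LYP-D3(BJ)/def2-SVP in the gas phase that comes to 1.1 kcal/mol. The last entry is a reaction energy in electronic energy between the separate, relaxed molecules of the two sides at ωB97X-D/def2-TZVP//B3LYP-D3(BJ)/def2-SVP in the gas phase that comes to 0.5 kcal/mol.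

We return to the barriers and take the levels in the same order. For the first pair, set against B3LYP-D3(BJ)/def2-SVP, M06-2X/6-31G(d)//B3LYP-D3(BJ)/def2-SVP raises the barrier, counted from the reactant at its lowest located minimum, by 8.3 kcal/mol, both in electronic energy in the gas phase. In the same pair, set against B3LYP-D3(BJ)/def2-SVP, M06-2X/6-311+G(d,p)//B3LYP-D3(BJ)/def2-SVP raises the barrier, counted from the reactant at its lowest located minimum, by 5.7 kcal/mol, both in electronic energy in the gas phase. Turning to the second pair, set against B3LYP-D3(BJ)/def2-SVP, ωB97X-D/6-311+G(d,p)//B3LYP-D3(BJ)/def2-SVP raises the barrier, counted from the reactant at its lowest located minimum, by 3.4 kcal/mol, both in electronic energy in the gas phase. Finally, set against B3LYP-D3(BJ)/def2-SVP, ωB97X-D/def2-TZVP//B3LYP-D3(BJ)/def2-SVP raises the barrier, counted from the reactant at its lowest located minimum, by 4.7 kcal/mol, both in electronic energy in the gas phase.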